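The question: how high is the barrier of the step drawn here, and how far does that number differ from one level of theory to another?

The step as drawn is `Fc1ccccc1[C:9]#[N+:5][S-:2].c1cc([C:4]#[CH:1])co1>>Fc1ccccc1-[c:9]1[n:5][s:2][cH:1][c:4]1-c1ccoc1`. On the left, C9 carries a benzene ring with a fluorine atom on the ring carbon next to the point of attachment. C9 is triply bonded to N5, which has a positive formal charge, and N5 is bonded to S2, which has a negative formal charge. The partner is a terminal alkyne: C4 carries a furan ring, joined through a ring carbon that is not next to the oxygen, and C1 carries a hydrogen atom. Two bonds form, C9-C4 and S2-C1. The ends of the chain of three atoms thus meet the two ends of the alkyne, and N5 gains no new partner. The drawing pairs C9 with the furan-bearing carbon and S2 with the hydrogen-bearing carbon, so the two ring substituents end up on neighbouring carbons. The product holds a five-membered ring of S2, N5, C9, C4 and C1, and neither formal charge remains.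

As drawn, from left to right, this step is a 1,3-dipolar cycloaddition of a nitrile sulfide to an alkyne.

The saddle point and the minima on both sides were optimised at B3LYP-D3(BJ)/def2-SVP, and every other level here is a single point on those geometries. How high does the saddle point stand at the geometry's own level? What does each of the other levels give for it? Energies are given in electronic energy at B3LYP-D3(BJ)/def2-SVP in the gas phase, unless something else is named, and a barrier is counted from the separated molecules. For this saddle point the calculation gives a barrier of 6.7 kcal/mol in electronic energy above the separated molecules at B3LYP-D3(BJ)/def2-SVP in the gas phase. The first single point keeps the functional of the optimisation and takes another basis set, and it yields a barrier of 6.9 kcal/mol in electronic energy above the separated molecules at B3LYP-D3(BJ)/6-31G(d)//B3LYP-D3(BJ)/def2-SVP in the gas phase. The two remaining levels name other functionals and share one basis set. The first of them yields a barrier of 12.5 kcal/mol in electronic energy above the separated molecules at M06-2X/def2-TZVP//B3LYP-D3(BJ)/def2-SVP in the gas phase. The second of them yields a barrier of 10.1 kcal/mol in electronic energy above the separated molecules at ωB97M-V/def2-TZVP//B3LYP-D3(BJ)/def2-SVP in the gas phase.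

What do these levels say of the two sides of the reaction? The geometry's own level has a reaction energy in electronic energy between the separate, relaxed molecules of the two sides at B3LYP-D3(BJ)/def2-SVP in the gas phase that comes to -77.9 kcal/mol. The single point with the other basis set has a reaction energy in electronic energy between the separate, relaxed molecules of the two sides at B3LYP-D3(BJ)/6-31G(d)//B3LYP-D3(BJ)/def2-SVP in the gas phase that comes to -79.0 kcal/mol. Next in the same order stands a reaction energy in electronic energy between the separate, relaxed molecules of the two sides at M06-2X/def2-TZVP//B3LYP-D3(BJ)/def2-SVP in the gas phase that comes to -78.7 kcal/mol. The last level has a reaction energy in electronic energy between the separate, relaxed molecules of the two sides at ωB97M-V/def2-TZVP//B3LYP-D3(BJ)/def2-SVP in the gas phase that comes to -86.2 kcal/mol.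

How far does each single point stand from the barrier at the geometry's own level? For the single point with the other basis set, set against B3LYP-D3(BJ)/def2-SVP, B3LYP-D3(BJ)/6-31G(d)//B3LYP-D3(BJ)/def2-SVP moves the barrier, counted from the separated molecules, by 0.2 kcal/mol, which counts as about the same, both in electronic energy in the gas phase. Turning to the next level, set against B3LYP-D3(BJ)/def2-SVP, M06-2X/def2-TZVP//B3LYP-D3(BJ)/def2-SVP raises the barrier, counted from the separated molecules, by 5.8 kcal/mol, both in electronic energy in the gas phase. For the last one, set against B3LYP-D3(BJ)/def2-SVP, ωB97M-V/def2-TZVP//B3LYP-D3(BJ)/def2-SVP raises the barrier, counted from the separated molecules, by 3.4 kcal/mol, both in electronic energy in the gas phase.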